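`c1csc([C:2]#[N+:6][O-:3])c1.CO[C:4](C)=[CH2:1]`

Two bonds have to be made in this reaction, C2-C1 and O3-C4, and none has to be broken outright: `c1csc([C:2]#[N+:6][O-:3])c1.CO[C:4](C)=[CH2:1]>>CO[C@:4]1(C)[O:3][N:6]=[C:2](c2cccs2)[CH2:1]1`. As drawn, from left to right, this step is a 1,3-dipolar cycloaddition of a nitrile oxide to an alkene.

One partner, `c1csc([C:2]#[N+:6][O-:3])c1`, carries a thiophene ring on C2. From C2 a short chain runs through N6 to O3, with a formal positive charge on N6 and a formal negative charge on O3. The other partner, `CO[C:4](C)=[CH2:1]`, has a methylene end at C1. Its neighbour C4 bears a methoxy group and a methyl group, and the drawing joins the two carbons by a double bond.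

Each end of the chain finds its own carbon: C2 goes to C1, and O3 goes to C4. C1-C4 drops to a single bond. C2 and N6 are joined by a triple bond in the partner and by a double bond in the new ring. O3 and N6 are drawn with a single bond on both sides.

The drawn product, `CO[C@@:4]1(C)[CH2:1][C:2](c2cccs2)=[N:6][O:3]1`, holds a new five-membered ring beside the thiophene ring. Going round it one meets C2, C1, C4, O3 and N6. C4 now carries O3 along with the methoxy and methyl groups, and the thiophene ring stays on C2.

Two conventions hold for all that comes. Here the level is B3LYP-D3(BJ)/def2-SVP in the gas phase, energies are told in electronic energy and a barrier is measured from the complex of the two partners, save where something else is named. By bond order is meant the Wiberg bond order in the IAO basis, by charge the IAO charge. Three things stay open: the place of the transition state, its height, and the sequence in which the two new bonds form.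

Where does the transition state lie? 22% of the stretch of the path in which the bonds change lies before the transition state. At the transition state the two forming bonds stand, on average, at 21% of their change in bond order; under 40% counts as early and over 60% as late, so it is early; the per cent of the stretch measures something else, the place on the way.

How high does the transition state stand? The calculation gives a barrier of 14.6 kcal/mol above the complex of the two partners, in electronic energy at B3LYP-D3(BJ)/def2-SVP in the gas phase. Beside it stands a barrier of 17.0 kcal/mol above the complex of the two partners, in electronic energy at ωB97M-V/def2-TZVP//B3LYP-D3(BJ)/def2-SVP in the gas phase.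

Which distances separate C2 from C1 and O3 from C4 on the stretch? At 25% of the stretch of the path in which the bonds change, the electronic energy at B3LYP-D3(BJ)/def2-SVP in the gas phase is 14.5 kcal/mol above the complex of the two partners, with C2-C1 at 2.17 Å (bond order 0.33), O3-C4 at 2.59 Å (0.15).

Do C2-C1 and O3-C4 change together or one after the other? Along the path C2-C1 changes before O3-C4. C2-C1 has made half of its change by 34% of the stretch of the path in which the bonds change. O3-C4 has made half of its change by 64% of that stretch. In the calculation, the path runs in one stage.

What has become of C2-C1 and O3-C4 further down the path? At 98% of the stretch of the path in which the bonds change, the electronic energy at B3LYP-D3(BJ)/def2-SVP in the gas phase is 34.8 kcal/mol below the complex of the two partners, with C2-C1 at 1.52 Å (bond order 0.98), O3-C4 at 1.60 Å (0.79). The point at 98% of that stretch is not the path's end: its energy stands 5.9 kcal/mol above the minimum at the product end of the path. The calculation finds a reaction energy that comes to -40.7 kcal/mol between the minima at the two ends of the path, in electronic energy at B3LYP-D3(BJ)/def2-SVP in the gas phase. B3LYP-D3(BJ)/def2-SVP puts this step's reaction energy too high: on the same geometries ωB97M-V/def2-TZVP gives -51.6 kcal/mol.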